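What is the correction between the two barriers of this step, `N[CH:7]1[C:3](=O)[O:4][CH2:5]1>>N[CH:7]=[C:3]=O.[O:4]=[CH2:5]`, and what margin do I keep on a further step of its class?

Start with the bonds that have to change: C7-C5 and C3-O4 break, while C7-C3 and C5-O4 each rise to a double bond. This step is classed by the bonds that change in it: a carbon-carbon bond breaks, a carbon-oxygen bond breaks, a carbon-carbon single bond becomes a double bond and a carbon-oxygen single bond becomes a double bond; the other members are steps that start from one molecule, taken from two public data sets and computed anew, that share this pattern. Of a structure only the changing bonds, and which of them have an atom in common, decide on membership; 9 non-hydrogen atoms is the largest member's size.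

Now let us look at the molecule itself. The reactant, `N[CH:7]1[C:3](=O)[O:4][CH2:5]1`, is a lactone whose ring has four atoms, running C7, C3, O4, C5 and closing through the bond from C5 back to C7. C3 is the carbonyl carbon of the ester group, with its oxygen outside the ring, and O4 is the ester oxygen inside it. C5 is a methylene carbon between O4 and C7. C7 carries one hydrogen and the amino group, the one substituent on the ring. All four bonds of the ring take part: the two that break have no atom in common, and the two that become double bonds lie between them. At the saddle point the reacting atoms C7, C3, O4 and C5 form a ring of four atoms. Two molecules stand at the product end, the aminoketene `N[CH:7]=[C:3]=O` and formaldehyde `[O:4]=[CH2:5]`. In the first, C7 bears the amino group, a hydrogen and its double bond to C3, and C3 now bears two double bonds, one to C7 and one to its oxygen. In the second, O4 bears a double bond to C5 as its one bond, and C5 bears two hydrogens beside it.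

In this class one molecule passes through the saddle point; its barriers here are measured from the minimum at the reactant end of the path, at B3LYP-D3(BJ)/def2-SVP, on that level's own geometries and harmonic frequencies, the gas ideal at 1 atm, 298.15 K. From electronic to Gibbs free energy a barrier adds three changes: zero-point energy, thermal enthalpy, and entropy times minus the temperature. A correction of -5.0 kcal/mol leads from this step's barrier of 51.4 kcal/mol in electronic energy to 46.4 kcal/mol in free energy. The entropy term alone comes to -1.8 kcal/mol: a single molecule keeps its translation and nearly all its rotation on the way to the saddle point. Four in five of 90 counted steps of the class show a correction from -4.6 kcal/mol to -2.7 kcal/mol, median -3.5 kcal/mol; this step's correction lies under that range. An estimate for a further step of the class: its electronic barrier with 3.5 kcal/mol taken off, give or take 1.1 kcal/mol; at least four counted steps in five bear that out. 51.4 kcal/mol less 3.5 kcal/mol leaves 47.9 kcal/mol; computed: 46.4 kcal/mol; the gap, 1.5 kcal/mol, lies outside the margin.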